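Put a different group on one carbon of a ring ketone: how high is the climb to the transition state of this cycloaddition, and which other quantity changes along with it from member to member?

Take the fluoro member and read the reaction with me: `N#C[C:1]#[N+:3][O-:4].O=C1CCC[CH:8]=[C:5]1F>>N#C[C:1]1=[N:3][O:4][C@H:8]2CCCC(=O)[C@@:5]12F`. One reactant is `N#C[C:1]#[N+:3][O-:4]`, a nitrile oxide with a cyano group on C1 and the chain C1, N3, O4. The other is `O=C1CCC[CH:8]=[C:5]1F`, a six-membered ring ketone whose carbon-carbon double bond joins C5 and C8. What has to happen to join them? C1-C5 forms and O4-C8 forms, two new bonds that link the ends of that chain to the ends of that double bond. C5-C8 drops to a single bond, and C1-N3 is drawn triple on the left of the arrow and double on the right. As drawn, nothing breaks. At the transition state the reacting atoms form a ring of five atoms. Now look at the drawn product, `N#C[C:1]1=[N:3][O:4][C@H:8]2CCCC(=O)[C@@:5]12F`: a five-membered ring holding C1, N3, O4, C8 and C5 shares C5-C8 with the six-membered ring.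

What differs between the members? You keep `N#C[C:1]#[N+:3][O-:4]` throughout, and you change one group in the ring partner. Beside the fluoro member, you have the methoxy member `CO[C:5]1=[CH:8]CCCC1=O`, the chloro member `O=C1CCC[CH:8]=[C:5]1Cl` and the methyl member `C[C:5]1=[CH:8]CCCC1=O`. Where does that group sit? Directly on a reacting atom: C5 is the carbon that receives the new bond from C1, and it is also the ring atom joined to the carbonyl carbon. C8 carries a hydrogen in all four. You can sort the members by the atom attached to C5: the fluoro and chloro members put a halogen there, the methoxy member an oxygen, the methyl member a carbon. The ring size at the transition state gives you no way to sort them, as it is five in every case.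

That leaves the open questions. How high is each barrier? And what goes with it: the energy of the whole step, a distance, the progress of a bond? We take them one at a time.

A word on the energies first: what follows is electronic energy at ωB97M-V/def2-TZVP on geometries from B3LYP-D3(BJ)/def2-SVP in the gas phase wherever nothing else is named, with each barrier counted from the separated molecules. How does the methyl member stand beside the chloro member? The barrier in electronic energy above the separated molecules at ωB97M-V/def2-TZVP//B3LYP-D3(BJ)/def2-SVP in the gas phase for the methyl member, 12.7 kcal/mol, is lower than that for the chloro member, 14.1 kcal/mol. And the fluoro member beside the methoxy member? The barrier in electronic energy above the separated molecules at ωB97M-V/def2-TZVP//B3LYP-D3(BJ)/def2-SVP in the gas phase for the fluoro member, 14.5 kcal/mol, and that for the methoxy member, 15.2 kcal/mol, are about the same. Across all four you are looking at a range of 2.5 kcal/mol between the lowest and the highest value of the barrier in electronic energy above the separated molecules at ωB97M-V/def2-TZVP//B3LYP-D3(BJ)/def2-SVP in the gas phase in the series.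

Next quantity: the energy of the whole step, from reactants to product. In rising order of the reaction energy in electronic energy between the separate, relaxed molecules of the two sides at ωB97M-V/def2-TZVP//B3LYP-D3(BJ)/def2-SVP in the gas phase: the methyl member, -47.6 kcal/mol; the fluoro member, -46.1 kcal/mol, and the chloro member, -45.3 kcal/mol, and the methoxy member, -45.3 kcal/mol, about the same.

Now go to the transition state itself. The group sits on C5, and C5 is one end of the new bond C1-C5. How long is that bond in each member? In rising order of the length of C1-C5 at the transition state: the chloro member, 2.22 Å, and the fluoro member, 2.22 Å, about the same; the methyl member, 2.26 Å; the methoxy member, 2.35 Å.

Does this distance go along with the barrier here?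

Among the four members, in two of the four pairs that differ in both, the lower barrier in electronic energy above the separated molecules at ωB97M-V/def2-TZVP//B3LYP-D3(BJ)/def2-SVP in the gas phase goes with the shorter C1-C5 distance at the transition state, in the other two with the longer: the two do not go one way together.

Now the other new bond, O4-C8, whose carbon end is the neighbour of C5. How long is it in each member? The optimised structures show O4-C8 at 2.27 Å at the transition state of the fluoro member and O4-C8 at 2.23 Å at the transition state of the chloro member. Beside these stand O4-C8 at 2.21 Å at the transition state of the methoxy member and O4-C8 at 2.30 Å at the transition state of the methyl member.

Distances are one measure. How far along the path do these transition states stand? You need one definition for that: by bond order is meant the Wiberg bond order in the IAO basis, at B3LYP-D3(BJ)/def2-SVP. The transition state is early in all four members.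

Now bond by bond, and you can set each pair of numbers side by side as we go. C1-C5 has covered 27% of the way to its product bond order at the transition state of the methyl member, and O4-C8 has covered 25% of the way to its product bond order. Turning to the fluoro member, C1-C5 has covered 29% of the way to its product bond order at the transition state of the fluoro member, and O4-C8 has covered 26% of the way to its product bond order. What of the chloro member, with its heavier halogen on C5? C1-C5 has covered 29% of the way to its product bond order at the transition state of the chloro member, and O4-C8 has covered 28% of the way to its product bond order. C1-C5 and O4-C8 are about equally far along at the transition state of the chloro member. Now the methoxy member, with its oxygen on C5. C1-C5 has covered 24% of the way to its product bond order at the transition state of the methoxy member, and O4-C8 has covered 28% of the way to its product bond order. O4-C8 and C1-C5 are about equally far along at the transition state of the methoxy member.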